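Look at the groups on the atoms that react in `[CH2:4]=[NH+:5][CH2-:2].CC(C)C[CH:7]=[CH2:1]>>CC(C)C[C@@H:7]1[CH2:2][NH:5][CH2:4][CH2:1]1`. The left partner is a chain of three heavy atoms, C4, N5 and C2. C4 and C2 are methylene carbons, each with two hydrogens and no other substituent, and N5 between them bears one hydrogen. The formal charges are drawn as plus on N5 and minus on C2, and C4 is drawn with a double bond to N5. The right partner is an alkene with C7 and C1 as its two carbons. C1 is a bare methylene end. C7 bears one hydrogen and the isobutyl group. The methylene carbon of that group joins C7, and the branch with the two methyl groups sits on that methylene carbon.

As drawn, from left to right, this step is a 1,3-dipolar cycloaddition of an azomethine ylide to an alkene.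

The product holds a ring of five atoms. Two new bonds form: C4-C1 forms and C2-C7 forms. C4-N5 drops to a single bond, and C1-C7 drops to a single bond. The drawing puts C7, with its isobutyl group, next to C2 in the ring and the bare C1 next to C4. N5 stands between C2 and C4, so it lies two bonds from C7 and two bonds from C1. In the product N5 keeps its hydrogen and carries no formal charge, and C2 carries none either.

Unless something else is named, barriers are counted from the complex of the two partners and given in electronic energy, in the gas phase, at B3LYP-D3(BJ)/def2-SVP. By bond order is meant the Wiberg bond order in the IAO basis. Begin with the pairs C4, C1 and C2, C7. 1% of the way along the stretch of the path in which the bonds change, the electronic energy at B3LYP-D3(BJ)/def2-SVP in the gas phase lies 1.0 kcal/mol above the complex of the two partners; C4-C1 measures 2.81 Å (bond order 0.09), C2-C7 measures 2.83 Å (0.09).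

Along that path, where does the transition state lie? 33% of the stretch of the path in which the bonds change lies before the transition state.

How high does the energy stand at that saddle point? In the calculation the climb comes out as a 2.7 kcal/mol barrier above the complex of the two partners, in electronic energy at B3LYP-D3(BJ)/def2-SVP in the gas phase. Right beside it stands a 4.0 kcal/mol barrier above the complex of the two partners, in electronic energy at ωB97M-V/def2-TZVP//B3LYP-D3(BJ)/def2-SVP in the gas phase.

How far have the two forming bonds come on their way at that saddle point? Early or late is judged here by the bond orders: on average the two forming bonds have come 22% of their way at the transition state (early under 40%, late over 60%), which makes it early; the place on the way, in per cent of the stretch, is a second measure. Along the path the bonds change in one stage.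

What distances separate C4 from C1 and C2 from C7 at the transition state? 33% of the way along the stretch of the path in which the bonds change, the electronic energy at B3LYP-D3(BJ)/def2-SVP in the gas phase lies 2.7 kcal/mol above the complex of the two partners; C4-C1 measures 2.47 Å (bond order 0.26), C2-C7 measures 2.50 Å (0.25). From the point at 33% of that stretch the energy has 63.2 kcal/mol yet to fall to the minimum at the product end of the path. The calculation gives a reaction energy that comes to -60.5 kcal/mol between the minima at the two ends of the path, in electronic energy at B3LYP-D3(BJ)/def2-SVP in the gas phase.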